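`[H]/N=[C:1](\N)[CH2:3][N:12]=[C:10]=N>>[H]/N=[C:10]1\[N:12](/[C:1](N)=N/[H])[CH2:3]1` is the first reaction and `O=[C:2]1CC[N:4]1[CH3:5]>>O=[C:2]1CC[NH+:4]1[CH2-:5]` is the second reaction. Do the two barriers keep their order and their distance from each other on the way from electronic energy to free energy?

Structures before any energies. The first reaction starts from `[H]/N=[C:1](\N)[CH2:3][N:12]=[C:10]=N`, an open chain with no ring in it. C1 is the carbon of an amidine group: it carries a doubly bonded imine nitrogen with one hydrogen, an amino group, and the methylene carbon C3. C3 is the link in the middle of the chain. On its other side it is bonded to N12. N12 is one end of a carbodiimide unit: it is doubly bonded to C10, and C10 is doubly bonded to a terminal nitrogen that bears a hydrogen. What has to happen to reach `[H]/N=[C:10]1\[N:12](/[C:1](N)=N/[H])[CH2:3]1`? C3-C1 breaks, which takes the amidine carbon off the methylene group. C1-N12 forms, which puts that same amidine carbon on the neighbouring nitrogen. C3-C10 forms, which ties the methylene carbon to the central carbon of the carbodiimide unit. N12-C10 drops to a single bond. In net terms the amidine group moves from carbon to nitrogen, and C3, N12 and C10 close into a ring of three atoms. The product is an aziridine with the amidine group on the ring nitrogen N12 and an exocyclic imine on C10; the outer carbon-nitrogen double bond of the old carbodiimide unit is drawn double on both sides. Two bonds form and one breaks, and each of them joins carbon to carbon or carbon to nitrogen. At the saddle point the reacting atoms C1, C3, C10 and N12 form a ring of four atoms.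

The second reaction starts from `O=[C:2]1CC[N:4]1[CH3:5]`, a beta-lactam with a methyl group on nitrogen. Its ring has four atoms: the carbonyl carbon C2, two methylene carbons and N4. C5 is the methyl carbon on N4, and H5 is one of its three hydrogens. The change is a shift of that one hydrogen to the neighbouring atom. C5-H5 breaks and N4-H5 forms. The product `O=[C:2]1CC[NH+:4]1[CH2-:5]` keeps the lactam ring and the carbonyl group as they were drawn at the start. What is new is a nitrogen N4 with four bonds and a formal positive charge, and next to it a methylene carbon C5 with a formal negative charge. One bond forms and one breaks, and H5 is an end of both.

Side by side, read off the drawings. Both reactions are rearrangements within one molecule, and every atom of the reactant is still there in the product. Both have a nitrogen among the atoms whose bonds change. The differences are many. One reaction makes a ring where there was none, the other carries its ring through untouched. One moves a whole amidine group along the skeleton, the other moves a hydrogen atom. One is drawn with neutral atoms on both sides, the other ends with a pair of opposite formal charges on neighbouring atoms. One molecule is built of carbon, nitrogen and hydrogen alone, the other also holds a carbonyl oxygen. One or more of the bonds that form or break in the second reaction end at a hydrogen atom, in the first reaction none does; both start from one molecule and end as one.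

Each barrier is counted from the minimum at the reactant end of the path; all stand at ωB97M-V/def2-TZVP on geometries from B3LYP-D3(BJ)/def2-SVP in the gas phase. The frequencies at B3LYP-D3(BJ)/def2-SVP give the zero-point and thermal terms; the temperature is 298.15 K. The barrier of the first reaction, kind by kind, in kcal/mol: 92.8 (electronic energy), 90.8 (with zero-point energy), 90.3 (enthalpy), 92.3 (free energy, harmonic, 1 atm), 91.7 (free energy, low modes after Grimme, 1 M). The second reaction's barrier in kcal/mol: electronic energy 95.3; with zero-point energy 91.2; enthalpy 91.4; free energy (harmonic, 1 atm) 91.1; free energy (low modes after Grimme, 1 M) 91.2.

Now the steps between the kinds of energy, taken in turn. What does zero-point energy do to each barrier? Adding zero-point energy moves the second reaction's barrier by -4.1 kcal/mol and the first reaction's by -2.0 kcal/mol: the second reaction's step is the lower by 2.1 kcal/mol. And the step from enthalpy to free energy? In the calculation, going from enthalpy to free energy (harmonic, 1 atm) moves the first reaction's barrier by +2.0 kcal/mol and the second reaction's by -0.3 kcal/mol: the first reaction's step is the higher by 2.3 kcal/mol. The fifth kind of energy also comes with a change of standard state. Moving the standard state from 1 atm to 1 M leaves both free-energy barriers as they are: in each reaction one species goes in and one saddle point comes out.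

Where do these two zero-point steps stand among other computed reactions of their own sort? Among the 4,051 computed reactions from one molecule with no hydrogen among the atoms whose bonds form or break the zero-point step has a median of -1.8 kcal/mol and its first and last tenth at -3.3 kcal/mol and -0.8 kcal/mol: the first reaction's, -2.0 kcal/mol, lies between these two tenths. Next to that, -4.1 kcal/mol is the second reaction's zero-point step; the 2,900 computed reactions from one molecule with a hydrogen among the atoms whose bonds form or break have a median of -3.7 kcal/mol, with the first tenth at -5.5 kcal/mol and the last at -2.6 kcal/mol: it lies between the two tenths.

Back to the opening question: in electronic energy the second reaction's barrier is the higher by 2.5 kcal/mol; in free energy (low modes after Grimme, 1 M) the first reaction's is, by 0.5 kcal/mol: the order has turned round. How often does a pair of this kind show the zero-point steps in this order? As in 81 of 100 pairs of this kind, the reaction with a hydrogen among the atoms whose bonds form or break has the lower zero-point step.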